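`COC(OC)/[CH:3]=[CH:6]/[CH:5]=[CH:9]\[CH:8]=[CH2:1]`

A dimethoxymethyl group sits on C3, so one end of the conjugated chain bears a carbon with two methoxy groups, and C3 itself carries this group and one hydrogen. The other end of the chain, C1, is a methylene end with two hydrogens and no substituent. The inner carbons C6, C5, C9 and C8 each bear one hydrogen and nothing else. The reactant is an open-chain triene of six carbons in a row, with double bonds at C3-C6, C5-C9 and C8-C1, linked by the single bonds C6-C5 and C9-C8. The C3-C6 double bond is drawn trans, with the dimethoxymethyl group and C5 on opposite sides. The central C5-C9 double bond is drawn cis, with C6 and C8 on the same side. The reaction as drawn is `COC(OC)/[CH:3]=[CH:6]/[CH:5]=[CH:9]\[CH:8]=[CH2:1]>>COC(OC)[C@@H:3]1[CH2:1][CH:8]=[CH:9][CH:5]=[CH:6]1`. As drawn, from left to right, this step is a 6 pi electrocyclic ring closure. The two ends of the chain join: the C1-C3 bond forms, and it is the one bond that forms in this step. No bond breaks. C1-C8, C9-C5 and C6-C3 each drops to a single bond. C8-C9 rises to a double bond, and C5-C6 rises to a double bond. The product is a six-membered ring closed by the new C1-C3 bond, with two conjugated double bonds. C1 is now a ring methylene, and C3 is a saturated ring carbon bearing the dimethoxymethyl group and one hydrogen, drawn as one configuration. No bond within the dimethoxymethyl group changes. Barriers from the reactant at its lowest located minimum, in electronic energy, in the gas phase, on geometries optimised at B3LYP-D3(BJ)/def2-SVP. At B3LYP-D3(BJ)/def2-SVP this step's barrier is 26.9 kcal/mol, at B3LYP-D3(BJ)/def2-TZVP 28.6 kcal/mol: a move by +1.7 kcal/mol. Of its class 171 steps are computed alike: for them that move has a median of +0.6 kcal/mol, and eight of ten lie between +0.1 kcal/mol and +1.0 kcal/mol: this step lies over the upper end of that span. The barrier at B3LYP-D3(BJ)/def2-SVP with the class's median added came within 0.5 kcal/mol of the barrier at B3LYP-D3(BJ)/def2-TZVP in eight of ten or more of these steps: allow for as much on a next step of the class. On this step itself 26.9 kcal/mol with the median added gives 27.5 kcal/mol, 1.1 kcal/mol from the 28.6 kcal/mol at B3LYP-D3(BJ)/def2-TZVP: outside that allowance.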